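What does it cost to open this four-membered ring, and where does the step end? Look at the reaction with me: `CCOC(=O)[C:2]1=[CH:5][C:3](=O)[CH2:8]1>>CCOC(=O)[C:2]([CH:5]=[C:3]=O)=[CH2:8]`. The step drawn here, read from left to right, is an electrocyclic ring opening of a cyclobutenone to a vinylketene.

What can you read off the drawing? On the left, the ring holds four carbons: C2, C5, C3 and C8. C2 carries the ester group and is drawn double to C5. C3 carries the ring's carbonyl oxygen. C8 is the methylene carbon joining C3 to C2. The ester group therefore sits on the atom bonded to both C5 and C8. On the right, the ring is gone.

Which bond has to break? One: C3-C8. No new bond forms between atoms that were unbonded. Compare the two drawings and you also see C3-C5 rise to a double bond, C2-C8 rise to a double bond, and C5-C2 drop to a single bond.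

So how long is the breaking bond at the saddle point? In the optimised ring you start from a C3-C8 distance of 1.56 Å at the reactant end of the path, and the saddle point shows a C3-C8 distance of 2.09 Å at the transition state. How far has that bond come? To answer this, note that charges are IAO charges and bond orders are Wiberg bond orders in the IAO basis, at B3LYP-D3(BJ)/def2-SVP. The stretched bond has a bond order of 0.46 for C3-C8 at the transition state, and C3-C8 has covered 54% of the way to its product bond order. Around it, the carbon framework shows a bond order of 1.31 for C3-C5, a bond order of 1.31 for C2-C8 and a bond order of 1.41 for C5-C2. Where does that place the saddle point on the path? The transition state is central, and along the path the bonds change in one stage.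

What charges do the two ends of the breaking bond carry? In the calculation, they begin with a charge of 0.38 e on C3 at the reactant end of the path and a charge of -0.30 e on C8. Across the stretched bond, the same atoms carry a charge of 0.40 e on C3 at the transition state and a charge of -0.36 e on C8.

Now back to the cost. For the energies, unless the sentence names something else, read every energy as electronic energy at ωB97M-V/def2-TZVP on geometries from B3LYP-D3(BJ)/def2-SVP in the gas phase and every barrier as measured from the minimum at the reactant end of the path. Opening the ring takes a barrier of 28.0 kcal/mol at ωB97M-V/def2-TZVP//B3LYP-D3(BJ)/def2-SVP in the gas phase, in electronic energy, above the minimum at the reactant end of the path. And the end of the step? It arrives at the vinylketene `C=C(C=C=O)C(=O)OCC`, with a -3.3 kcal/mol reaction energy at ωB97M-V/def2-TZVP//B3LYP-D3(BJ)/def2-SVP in the gas phase, in electronic energy, between the minima at the two ends of the path.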